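Bonds to make and break in `O=[CH:9][CH:8](O)[CH:6]=[O:3]>>O=[CH:9][O:3]/[CH:6]=[CH:8]/O`: C9-O3 has to form and C8-C9 has to break. Its class: steps of two public data sets, computed anew, in which bonds between the same elements form, break and change their order in the same pattern.

The reactant is hydroxymalonaldehyde, an open chain of three carbons with no ring. Its middle carbon, C8, bears one hydrogen, a hydroxyl group and two aldehyde groups, one through C9 and the other through C6. C9 carries its own hydrogen and its own carbonyl oxygen, and that carbon-oxygen double bond is drawn the same on both sides of the reaction. C6 carries a hydrogen and the carbonyl oxygen O3. The four reacting atoms lie along the path C9, C8, C6, O3, with C9 and O3 at its two ends. The aldehyde carbon C9 therefore has to leave C8 and attach to the oxygen of the other aldehyde group. At the saddle point, C9, C8, C6 and O3 form a ring of four atoms.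

No hydrogen changes its atom, and the hydroxyl group stays on C8. The drawn product is again an open chain. O3 now bridges C9 and C6, which makes C9 the carbon of a formate ester. C8-C6 rises to a double bond and C6-O3 drops to a single bond. The new double bond bears the hydroxyl group at C8 and the ester oxygen O3 at C6, drawn trans to each other, so the product is an enol whose other alkene carbon carries the formate group.

On geometries from B3LYP-D3(BJ)/def2-SVP throughout: electronic energies in the gas phase, with barriers from the minimum at the reactant end of the path. From M06-2X/def2-TZVP to ωB97M-V/def2-TZVP this step's barrier goes from 46.9 kcal/mol to 46.3 kcal/mol: by -0.6 kcal/mol. Among the 241 steps of its class computed alike the median move is -0.4 kcal/mol; between -1.3 kcal/mol and +0.7 kcal/mol lie eight of ten: this step lies inside that span. Between M06-2X/def2-TZVP and ωB97M-V/def2-TZVP the class's median move is small, -0.4 kcal/mol: on a next step of this class computed alike it is the allowance that counts: 1.1 kcal/mol around the barrier at M06-2X/def2-TZVP with the median added, as in eight of ten or more of these steps. For this step the sum is 46.5 kcal/mol and the barrier at ωB97M-V/def2-TZVP 46.3 kcal/mol: 0.2 kcal/mol apart, within the allowance; with nothing added the two barriers lie 0.6 kcal/mol apart; this step is one of the 241 steps counted.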